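Here is the structure behind your question about how this ring moves: `O1[C@H](C(C)(C)C)N2C(/C(C([C@@]2(C(OC)=O)C1)=O)=[C:2](\[N:6]1[CH2:5][CH2:3][CH2:1][CH2:4][CH2:8]1)[CH2:7]CCCCC)=O`

Begin at the tert-butyl group on the oxygen-bearing ring of the bicyclic dione, and pass the methyl ester at the fusion carbon. The ring carbonyls flank the alkene carbon, and its double bond leads out to C2. C2 carries the hexyl chain through C7 and is bonded to N6. From N6 the ring runs through C5, C3, C1, C4 and C8 and returns to N6, and the atoms C8-C4-C1-C3-C5-N6 are the moving part. The motion is a piperidine ring passing out of its chair. Every figure below has one origin. Both energies and geometries were taken from OrbMol v2, which is a neural network potential.

The forecaster began at N6, reasoning that C2 was the donor end of a strongly polarised alkene whose other end carried carbonyls, which would pull the nitrogen lone pair into the acceptor and leave N6 nearly planar, with the ring behaving like that of an amide-type piperidine and no nitrogen inversion to consider. It took the main cost to be the usual one for a chair ring, torsional strain from eclipsing along C4-C1, C1-C3 and neighbouring bonds on the way through a half-chair-like region. A flattened nitrogen already had small torsions around it, and the forecaster saw this as a pre-distortion that would trim the barrier a little below that of cyclohexane. It then turned to C2, fully substituted, with the hexyl chain on one side of the piperidine and a ring carbonyl on the other, and judged that C5 and C8 were squeezed against both neighbours and that the amino group was probably turned out of the alkene plane. That crowding was taken to destabilise the chair somewhat. A twist-boat, it reasoned, could splay C5 and C8 differently, relieve part of the strain and perhaps improve the overlap, which would put the end point a little lower than in a plain ring. The tert-butyl group and the ester were dismissed as too remote to matter.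

Here is what the calculation found. The potential was trained to match ωB97M-V/def2-TZVPD. From the chair the ring passes to a twist-boat. In the chair the total of the bond angles around N6 is about 360°, at the transition state 360°, in the twist-boat about 360°. The twist about C2-N6 (zero when flat) is about 5° at the transition state. The measure is gas-phase electronic energy, from the starting form. To answer you directly, the ring crosses an 8.0 kcal/mol barrier. One starting conformer lies behind the barrier. The guess for the barrier, 10.0 kcal/mol, proved 2.0 kcal/mol too high. The step ends 2.3 kcal/mol above its start. On end minus start the forecaster named 4.2 kcal/mol, which is 1.9 kcal/mol too high. From there the ring faces a return barrier of 5.7 kcal/mol. The opposite chair lies beyond this step and was not calculated.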